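`O=c1o[cH:4][cH:8][cH:3][cH:5]1.C1CC1[CH:2]=[CH2:6]>>O=C1O[C@@H:4]2[CH:8]=[CH:3][C@H:5]1[C@@H:2](C1CC1)[CH2:6]2`

`O=c1o[cH:4][cH:8][cH:3][cH:5]1.c1cc([CH:2]=[CH2:6])ccn1>>O=C1O[C@H:4]2[CH:8]=[CH:3][C@@H:5]1[C@H:2](c1ccncc1)[CH2:6]2`

As drawn, from left to right, either reaction is a Diels-Alder reaction of a 2-pyrone with an alkene.

Both reactions start from the same ring, `O=c1[cH:5][cH:3][cH:8][cH:4]o1`: six atoms, made up of one ring oxygen, a carbonyl carbon beside it, and four ring carbons in a row, C4, C8, C3 and C5. C4 is the carbon attached to the ring oxygen, and C5 is the one attached to the carbonyl carbon. These two ring carbons are the ends that take up the alkene. The alkene partner carries one group: C2 is double-bonded to C6, and C6 is a bare methylene end in both the cyclopropyl member and the 4-pyridyl member. Two bonds form, C5-C2 and C4-C6, and nothing breaks as drawn. The rest is bookkeeping on the bonds already there: C2-C6 drops to a single bond, C5-C3 and C8-C4 drop to single bonds, and C3-C8 rises to a double bond.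

The one thing changed is the group on C2, and it stands directly on an atom that gains a bond. In the cyclopropyl member, C2 carries a three-membered carbon ring. In the 4-pyridyl member, C2 carries a pyridine ring, joined through the carbon opposite the ring nitrogen. Each product is a bridged bicyclic lactone: C4, C8, C3, C5, C2 and C6 make a new six-membered carbon ring, the ring oxygen and the carbonyl carbon stay on as a bridge between C4 and C5, and the group stays on C2.

The geometries come from B3LYP-D3(BJ)/def2-SVP for both kinds of energy, the harmonic frequencies from the same level; a barrier means, for both members, the height above the separated molecules; the numbers compared are barriers at B3LYP-D3(BJ)/def2-SVP in the gas phase; two barriers that lie 1.0 kcal/mol or less apart count as too close to call; for the free energies every molecule counts as an ideal gas at 1 atm and 298.15 K; two freely moving molecules have become one body at the saddle point, which trades translation and rotation for vibration, and the free energy counts this trade where the electronic energy does not.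

The cyclopropyl member comes to a barrier of 16.4 kcal/mol in electronic energy, the 4-pyridyl member to one of 13.6 kcal/mol, a gap of 2.8 kcal/mol with the 4-pyridyl member as the lower.

The barriers in free energy are 31.0 kcal/mol for the cyclopropyl member and 28.7 kcal/mol for the 4-pyridyl member; between the two lies a gap of 2.3 kcal/mol, the 4-pyridyl member being the lower.

The change from electronic energy to free energy moves the cyclopropyl member's barrier by +14.6 kcal/mol and the 4-pyridyl member's by +15.1 kcal/mol; taken as the 4-pyridyl member's barrier less the cyclopropyl member's, the gap is -2.8 kcal/mol in electronic energy and -2.3 kcal/mol in free energy, a move of 0.5 kcal/mol.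

With 183 pairs of 132 reactions of this class counted, the sizes of the moves have these medians: 15.0 kcal/mol for a barrier, 0.4 kcal/mol for a gap; for eight of ten gaps the move is 0.7 kcal/mol or less; the order that is called in electronic energy, in 132 pairs, stands in free energy in 119, is turned round in 1 and is too close to call in 12; this pair is one of those counted.

Turning to a further pair of the class, the gap in electronic energy stands for the gap in free energy, give or take 0.7 kcal/mol in eight cases of ten; a barrier by itself moves by 15.0 kcal/mol in the median, at least twice as far as a gap (0.4 kcal/mol); these numbers leave aside how near the harmonic treatment comes to the truth.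

This pair's own move of the gap, 0.5 kcal/mol, lies within the 0.7 kcal/mol that covers eight cases of ten; the pair's order holds: the 4-pyridyl member has the lower barrier in electronic energy and in free energy.

How often such an estimate holds was counted on some computed cases of the class; for further cases it may hold less often.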